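Start with what sits on the reacting atoms in `[H]/N=[C:1](\[NH2:5])[CH:9](C)C[C:4](O)=[O:6]>>C[CH:9]1C[C:4]1(O)[OH:6].N=[C:1]=[NH:5]`. C1 is the carbon of an amidine, carrying an imino nitrogen and the amino nitrogen N5, and H5 is one of the two hydrogens on N5. C4 is the carbon of a carboxylic acid group, with O6 as its carbonyl oxygen and a hydroxyl group beside it. Between C1 and C4 lie C9, which bears a methyl group and one hydrogen, and a methylene. What changes in this step is this: a carbon-carbon bond forms, a hydrogen-oxygen bond forms, a carbon-carbon bond breaks, a hydrogen-nitrogen bond breaks, a carbon-nitrogen single bond becomes a double bond and a carbon-oxygen double bond becomes a single bond; the class of this step holds steps that start from one molecule, taken from a public data set and computed anew, that share one pattern of such changes with it. The sorting looks at the changing bonds and at which of them share an atom, at nothing beyond in the molecule; the members hold up to 10 non-hydrogen atoms. In the carbon skeleton, the C9-C1 bond breaks and a new C9-C4 bond forms, joining C9 to the carbon of the acid group. H5 passes from N5 to O6: the N5-H5 bond breaks and the O6-H5 bond forms. In the same step the C4-O6 bond drops to a single bond and the C1-N5 bond rises to a double bond. At the saddle point C1, N5, H5, O6, C4 and C9 form a ring of six atoms. The step gives two molecules. `C[CH:9]1C[C:4]1(O)[OH:6]` has a new three-membered ring made of C9, the methylene and C4, and C4 now bears two hydroxyl groups. `N=[C:1]=[NH:5]` is a carbodiimide, with C1 doubly bonded to both nitrogens. Both barriers are electronic energies in the gas phase, counted from the minimum at the reactant end of the path, on geometries from B3LYP-D3(BJ)/def2-SVP. At B3LYP-D3(BJ)/def2-SVP this step's barrier is 92.7 kcal/mol, at ωB97M-V/def2-TZVP 98.3 kcal/mol: a move by +5.6 kcal/mol. Eight of ten of the 60 steps of its class computed alike show a move between +2.3 kcal/mol and +8.0 kcal/mol, with a median of +4.8 kcal/mol: this step lies inside that span. What carries over to a next step computed alike is the barrier at B3LYP-D3(BJ)/def2-SVP plus the class's median, with an allowance of 3.2 kcal/mol, as an estimate of the barrier at ωB97M-V/def2-TZVP: of the steps counted, eight of ten or more bear that out. With nothing added this step's barriers at B3LYP-D3(BJ)/def2-SVP and at ωB97M-V/def2-TZVP lie 5.6 kcal/mol apart; the sum with the median, 97.5 kcal/mol, is 0.8 kcal/mol off, within the allowance. This step belongs to the 60 steps counted.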